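`C[C:2]1(C)[CH2:9][CH2:5][CH2:6]1`

Two methyl groups sit on C2 in the reaction as drawn, `C[C:2]1(C)[CH2:9][CH2:5][CH2:6]1>>C[C:2](C)=[CH2:9].[CH2:5]=[CH2:6]`, and C2 bears no hydrogen, while each of the other three reacting carbons, C9, C5 and C6, is a methylene group. In this step two carbon-carbon bonds break and two carbon-carbon single bonds become double bonds; the steps of its class, steps that start from one molecule, taken from two public data sets and computed anew, all share this pattern of bonds between the same elements. The sorting looks at the changing bonds and at which of them share an atom, at nothing beyond in the molecule; the members hold up to 10 non-hydrogen atoms. The reactant, `C[C:2]1(C)[CH2:9][CH2:5][CH2:6]1`, is a cyclobutane with one quaternary carbon: C2 is bonded to its two methyl carbons and to the ring methylenes C9 and C6, and C5 completes the ring between C9 and C6. Every ring atom carries a changing bond. C2-C6 breaks and C9-C5 breaks; these two bonds stand on opposite sides of the ring and share no atom. Each ring carbon loses one ring neighbour and keeps the other, and one molecule becomes two. C2-C9 rises to a double bond, giving isobutene, `[CH2:9]=[C:2](C)C`, in which C2 bears the two methyl groups and a double bond to C9, now a terminal methylene. C5-C6 rises to a double bond, giving ethene, `C=C`, in which both carbons are methylene groups. In this class one molecule passes through the saddle point; level, geometries and harmonic frequencies: B3LYP-D3(BJ)/def2-SVP, gas phase; both barriers count from the minimum at the reactant end of the path. At absolute zero the vibrations still hold energy, the zero-point energy; its change up to the saddle point corrects the electronic barrier. In electronic energy the barrier is 94.9 kcal/mol, with zero-point energy 90.5 kcal/mol: this step's correction comes to -4.4 kcal/mol. Among 63 steps of this class the correction runs from -4.4 kcal/mol to -2.0 kcal/mol in four cases of five, with -3.1 kcal/mol as its median; the step told here lies at the lower end of that range. A margin of 1.3 kcal/mol around the electronic barrier less 3.1 kcal/mol took in at least four in five of these steps: keep it for a further step. For this step the median correction gives 91.8 kcal/mol, the computed barrier 90.5 kcal/mol: a gap of 1.3 kcal/mol, inside the margin.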